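Read as drawn, a vinyl group sits on one reacting carbon, a methyl group on the reacting nitrogen of the other molecule, and a methylene group carrying a trifluoromethyl group on the carbon beside that nitrogen: `C=C[C:6]#[N+:5][O-:2].C/[N:9]=[CH:7]/CC(F)(F)F>>C=C[C:6]1=[N:5][O:2][C@@H:7](CC(F)(F)F)[N:9]1C`. As drawn, from left to right, this step is a 1,3-dipolar cycloaddition of a nitrile oxide to an imine. In `C=C[C:6]#[N+:5][O-:2]` the reacting atoms make up a chain: C6 is triply bonded to N5, and N5 is singly bonded to O2, with a formal positive charge on N5 and a formal negative charge on O2. C6 carries the vinyl group and no hydrogen, and N5 and O2 bear no further group. In `C/[N:9]=[CH:7]/CC(F)(F)F` the reacting pair is the double bond N9-C7. N9 carries the methyl group. C7 carries one hydrogen and the methylene group, and that methylene carbon separates the trifluoromethyl group from C7. Two bonds form between the molecules: C6-N9 joins the carbon of the chain to the imine nitrogen, and O2-C7 joins the oxygen of the chain to the imine carbon. Within the old frameworks, C6-N5 drops to a double bond and N9-C7 drops to a single bond. The vinyl double bond stands unchanged on both sides of the scheme, and all the atoms of both molecules stand in the product. What is new in `C=C[C:6]1=[N:5][O:2][C@@H:7](CC(F)(F)F)[N:9]1C` is its ring, which runs from C6 through N5, O2, C7 and N9 back to C6. There C6 bears the vinyl group, N9 the methyl group, and C7 its hydrogen and the fluorinated side chain, at a stereocentre drawn in one configuration; the formal charges on N5 and O2 are gone. The geometries come from B3LYP-D3(BJ)/def2-SVP; the barriers, electronic energies in the gas phase, count from the separated molecules. From B3LYP-D3(BJ)/def2-SVP to B3LYP-D3(BJ)/def2-TZVP this step's barrier goes from 4.6 kcal/mol to 7.7 kcal/mol: by +3.1 kcal/mol. Among the 57 steps of its class computed alike the median move is +3.1 kcal/mol; between +2.1 kcal/mol and +4.2 kcal/mol lie eight of ten: this step lies inside that span. For a next step of this class computed alike: add the class's median to the barrier at B3LYP-D3(BJ)/def2-SVP and allow for 1.1 kcal/mol: in eight of ten or more of these steps the sum lay that near the barrier at B3LYP-D3(BJ)/def2-TZVP. For this step too the sum came within the allowance: 7.7 kcal/mol, 0.0 kcal/mol from its barrier at B3LYP-D3(BJ)/def2-TZVP; taken as it is, the barrier at B3LYP-D3(BJ)/def2-SVP misses that at B3LYP-D3(BJ)/def2-TZVP by 3.1 kcal/mol; this step is itself among the 57 steps counted.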